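Student: In `CS[C:8](=[S:1])[O:9][C@@:3]1(c2cccnc2)CC[CH2:2]1>>CS[C:8]([SH:1])=[O:9].c1cncc([C:3]2=[CH:2]CC2)c1`, which bonds have to be made and broken, and how do the two sides of the step compare?

Tutor: H2-S1 is the one bond to make, and H2-C2 and C3-O9 are the two to break. The step drawn here, read from left to right, is a Chugaev elimination. The left side is a single molecule, `CS[C:8](=[S:1])[O:9][C:3]1(c2cccnc2)CC[CH2:2]1`, built on a cyclobutane ring of four carbons. Two neighbouring carbons of that ring react. C3 bears no hydrogen; it carries O9 and a pyridine ring, attached at the carbon one atom removed from the nitrogen. C2 is a ring methylene carbon and bears H2. O9 joins C3 to C8, the central carbon of a xanthate group, where S1 is double-bonded to C8 and a methylsulfanyl group is the third substituent. The right side holds two separate molecules. One is `[CH:2]1=[C:3](c2cccnc2)CC1`, a cyclobutene carrying the pyridine ring on its alkene carbon C3: with H2 gone from C2 and O9 gone from C3, C2-C3 rises to a double bond. The other is `CS[C:8](=[O:9])[SH:1]`, the fragment of the xanthate group, with the former H2 now on S1 as a thiol hydrogen. In it O9-C8 rises to a double bond, giving a carbonyl group at C8, and C8-S1 drops to a single bond. At the transition state the reacting atoms form a ring of six atoms: H2, S1, C8, O9, C3 and C2.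

A reaction energy here is the product side's energy less the reactant side's, taken between the separate, relaxed molecules of the two sides; energies, geometries and harmonic frequencies alike come from B3LYP-D3(BJ)/def2-SVP, gas phase; throughout this class one molecule becomes two; 298.15 K, every species an ideal gas at 1 atm. This step has an electronic reaction energy of 12.5 kcal/mol; in free energy it stands at -5.2 kcal/mol: a correction of -17.7 kcal/mol. The entropy term alone comes to -14.0 kcal/mol: two molecules move and turn freely where one did, and what was vibration is now free motion; the remaining -3.7 kcal/mol of the correction comes from zero-point energy and thermal enthalpy. Whatever the class, over 8,144 computed steps in which one molecule becomes two, the largest with 24 non-hydrogen atoms, the corrections have their median at -15.1 kcal/mol; -17.1 kcal/mol to -13.3 kcal/mol holds four in five; where no class is known, take 15.1 kcal/mol off the electronic reaction energy and keep a margin of 2.0 kcal/mol. The margin is too narrow for some kinds of splitting, though, which take off about 18 kcal/mol. The 152 steps counted for this class have their median correction at -18.1 kcal/mol, and four in five of the corrections lie between -19.3 kcal/mol and -17.2 kcal/mol; the step told here stands inside that range. To estimate the reaction energy in free energy of a further step of this class, take 18.1 kcal/mol off its electronic reaction energy and allow 1.2 kcal/mol, as far as that range reaches from the median; both margins are on the correction between the two kinds of energy, neither on the level's own error. On this step, by the count of molecules alone, 12.5 kcal/mol less 15.1 kcal/mol gives -2.6 kcal/mol, 2.6 kcal/mol from the computed -5.2 kcal/mol: outside the count's margin of 2.0 kcal/mol. Worked with the class's median, 12.5 kcal/mol less 18.1 kcal/mol comes to -5.6 kcal/mol, 0.4 kcal/mol from the computed -5.2 kcal/mol, inside the class's margin of 1.2 kcal/mol; here the class's rule comes nearer.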